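`FC(F)(F)[C:9]#[N+:3][O-:4].C[C:2]1=[CH:6]C1>>C[C@:2]12C[C@H:6]1[C:9](C(F)(F)F)=[N:3][O:4]2`

`CC[C:9]#[N+:3][O-:4].C[C:2]1=[CH:6]C1>>CC[C:9]1=[N:3][O:4][C@@:2]2(C)C[C@@H:6]12`

The pair shown is made of two reactions of a single class: from left to right as drawn, a 1,3-dipolar cycloaddition of a nitrile oxide to an alkene each time.

Both the trifluoromethyl member and the ethyl member use the same partner on the left-hand side: a three-membered carbon ring with a methyl group on C2, a hydrogen on C6 and a double bond between C2 and C6. Each also has the same three-atom chain in its other partner, with C9 triple-bonded to N3 and N3 bonded to O4, a positive formal charge on N3 and a negative one on O4. On the right-hand side of each reaction stands a single molecule with no formal charges. It has two new bonds that the left-hand side lacks: C9-C6 and O4-C2. They close a five-membered ring of C9, N3, O4, C2 and C6, which shares C2 and C6 with the three-membered ring. C6-C2 drops to a single bond. C9-N3 is a double bond on the right-hand side. No pair of atoms bonded on the left-hand side is parted on the right-hand side. The one group changed is on C9: a trifluoromethyl group in the trifluoromethyl member, an ethyl group in the ethyl member. On both sides of each reaction it is bonded directly to C9, an atom whose bonds change.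

The structures of reactants and products were optimised once, at B3LYP-D3(BJ)/def2-SVP, and both levels use them; lower means further towards the negative; at 1.0 kcal/mol or less apart, two reaction energies are too close to call; both reaction energies are defined alike: the difference between the separate, relaxed molecules of the two sides, with the left-hand side subtracted; what is compared throughout is the electronic reaction energy in the gas phase.

At M06-2X/def2-TZVP the reaction energy of the trifluoromethyl member is -78.0 kcal/mol and that of the ethyl member -69.0 kcal/mol, so that the trifluoromethyl member lies 9.0 kcal/mol lower.

At ωB97M-V/def2-TZVP the trifluoromethyl member shows a reaction energy of -82.0 kcal/mol, the ethyl member one of -74.2 kcal/mol: the trifluoromethyl member is lower in reaction energy by 7.8 kcal/mol.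

The ethyl member's reaction energy less the trifluoromethyl member's equals the energy of an exchange on paper, in which the ethyl member's reaction runs forwards and the trifluoromethyl member's backwards.

From M06-2X/def2-TZVP to ωB97M-V/def2-TZVP, -4.0 kcal/mol is the shift of the trifluoromethyl member's reaction energy and -5.2 kcal/mol that of the ethyl member's; the difference reads +9.0 kcal/mol at M06-2X/def2-TZVP and +7.8 kcal/mol at ωB97M-V/def2-TZVP and so changes by 1.2 kcal/mol.

In this class, where 865 pairs of 961 reactions are counted, the median sizes are 4.3 kcal/mol for the shift of a reaction energy and 0.3 kcal/mol for the change of a difference; in eight pairs out of ten the change stays at 0.7 kcal/mol or less; ranking is possible at M06-2X/def2-TZVP for 595 pairs: at ωB97M-V/def2-TZVP the ranking comes out the same in 561, opposite in none, too close to call in 34; that count includes this pair.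

For one more pair from the class, the difference at M06-2X/def2-TZVP serves as the estimate at ωB97M-V/def2-TZVP, to within 0.7 kcal/mol eight times out of ten; in 561 of the 595 ranked pairs the lower member stays the same; for a single reaction energy the median shift is 4.3 kcal/mol, two times the difference's 0.3 kcal/mol or more; agreement between the two settings is counted; the accuracy of either level is a separate matter.

This pair's own difference changes by 1.2 kcal/mol between the two settings, outside the rule's 0.7 kcal/mol; and the trifluoromethyl member keeps the lower reaction energy from M06-2X/def2-TZVP to ωB97M-V/def2-TZVP.

How often such an estimate holds was counted on some computed cases of the class; for further cases it may hold less often.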